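What has to happen to the bonds in `[H]/N=[CH:3]/OC[C:4](N)=[O:7]>>[H]/N=[C:3]1/OC[C@@:4]1(N)[OH:7]`, and what barrier does a calculation give for that step?

Two bonds have to be made, C4-C3 and O7-H3, and one has to be broken, C3-H3. Its class: steps of two public data sets, computed anew, in which bonds between the same elements form, break and change their order in the same pattern.

Let us go through the reactant from one end to the other. It is an open chain. At one end stands C3, which carries H3 and has a double bond to a nitrogen, and that nitrogen bears a hydrogen of its own. C3 also has a single bond to an oxygen of the chain. This oxygen is bonded to a methylene carbon, and the methylene carbon is bonded to C4. C4 is the carbon of a primary amide group: it has a double bond to O7 and a single bond to an amino group.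

Now the changes. H3 leaves C3 and ends on O7: C3-H3 breaks and O7-H3 forms. C3 and C4 become directly bonded, which means that C4-C3 forms, and C4-O7 drops to a single bond. At the saddle point, the reacting atoms C3, H3, O7 and C4 form a ring of four atoms.

The product has a new ring of four atoms, made up of C3, the chain oxygen, the methylene carbon and C4. C3 keeps its double bond to the nitrogen and now bears C4 in the place of H3. C4 now bears a hydroxyl group, made up of O7 and the former H3, beside its amino group.

Barriers from the minimum at the reactant end of the path, in electronic energy, in the gas phase, on geometries optimised at B3LYP-D3(BJ)/def2-SVP. This step's barrier reads 70.6 kcal/mol at M06-2X/def2-TZVP and 68.4 kcal/mol at ωB97M-V/def2-TZVP, a move by -2.2 kcal/mol. For that change the class's median is -0.4 kcal/mol over 95 steps computed alike; eight of ten lie between -1.8 kcal/mol and +0.6 kcal/mol; this step lies under the lower end of that span. Between M06-2X/def2-TZVP and ωB97M-V/def2-TZVP the class's median move is small, -0.4 kcal/mol: on a next step of this class computed alike it is the allowance that counts: 1.4 kcal/mol around the barrier at M06-2X/def2-TZVP with the median added, as in eight of ten or more of these steps. This step's own sum, 70.2 kcal/mol, misses its barrier at ωB97M-V/def2-TZVP by 1.8 kcal/mol: more than the allowance; with nothing added the two barriers lie 2.2 kcal/mol apart; this step is one of the 95 steps counted.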